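`Brc1ccc(-[c:9]2[n:1][n:8][cH:2][n:5][n:4]2)cc1.CO[C:10]#[CH:11]`

The ring carbon C9 carries the bromophenyl group, and the ring carbon C2 across from it carries a hydrogen. Nitrogen atoms flank both: N1 and N4 sit on C9, while N8 and N5 sit on C2. On the alkyne, C10 bears the methoxy group and C11 bears a hydrogen.

The step as drawn is `Brc1ccc(-[c:9]2[n:1][n:8][cH:2][n:5][n:4]2)cc1.CO[C:10]#[CH:11]>>CO[C:10]1=[CH:11][C@H:2]2[N:8]=[N:1][C@:9]1(c1ccc(Br)cc1)[N:4]=[N:5]2`. The step drawn here, read from left to right, is a Diels-Alder reaction of an azine with an alkyne.

Which bonds have to change? Two bonds form, C9-C10 and C2-C11, and C9 and C2 become the bridgeheads of a bicyclic product. N4-N5 and N1-N8 rise to double bonds in that product. C10-C11 goes from a triple bond to a double bond, with the methoxy group still on C10.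

How high should the climb be? The forecaster assumed that this ring would react readily with an electron-rich partner. The forecaster reasoned that the methoxy group should pull the barrier down noticeably against a plain alkyne. It reasoned that an alkyne would be stiff and give back some of that gain.

What should the step release? The forecaster reasoned that two strong sigma bonds would replace two weak pi bonds. It judged that the ring would give up little stabilization. It expected a strongly downhill step.

Now the saddle point itself. Energies are given in electronic energy at ωB97M-V/def2-TZVP//B3LYP-D3(BJ)/def2-SVP in the gas phase and a barrier is counted from the separated molecules, unless something else is named. The calculation arrives at a barrier of 17.1 kcal/mol at ωB97M-V/def2-TZVP//B3LYP-D3(BJ)/def2-SVP in the gas phase, in electronic energy, above the separated molecules. The blind forecast of 17.0 kcal/mol for the barrier in electronic energy above the separated molecules at ωB97M-V/def2-TZVP//B3LYP-D3(BJ)/def2-SVP in the gas phase was 0.1 kcal/mol too low, which counts as a hit.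

What happens to that figure as the kind of energy changes? Zero-point energy comes in with a barrier of 17.6 kcal/mol at ωB97M-V/def2-TZVP//B3LYP-D3(BJ)/def2-SVP in the gas phase, in electronic energy with zero-point energy, above the separated molecules. Enthalpy brings a barrier of 17.2 kcal/mol at ωB97M-V/def2-TZVP//B3LYP-D3(BJ)/def2-SVP in the gas phase, in enthalpy, above the separated molecules.

The free energy of activation is the difference in free energy between the saddle point and the starting point of the count, and it is the quantity that enters a rate. Here the climb comes to a barrier of 28.8 kcal/mol at ωB97M-V/def2-TZVP//B3LYP-D3(BJ)/def2-SVP in the gas phase, in free energy (harmonic, 1 atm), above the separated molecules. Treating the low modes separately leads to a barrier of 30.1 kcal/mol at ωB97M-V/def2-TZVP//B3LYP-D3(BJ)/def2-SVP in the gas phase, in free energy (low modes after Grimme, 1 atm), above the separated molecules. Changing the standard state leads to a barrier of 26.9 kcal/mol at ωB97M-V/def2-TZVP//B3LYP-D3(BJ)/def2-SVP in the gas phase, in free energy (harmonic, 1 M), above the separated molecules. Both changes at once leave a barrier of 28.3 kcal/mol at ωB97M-V/def2-TZVP//B3LYP-D3(BJ)/def2-SVP in the gas phase, in free energy (low modes after Grimme, 1 M), above the separated molecules.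

From where is the climb counted? From the complex, the calculation has a barrier of 23.3 kcal/mol at ωB97M-V/def2-TZVP//B3LYP-D3(BJ)/def2-SVP in the gas phase, in electronic energy, above the complex of the two partners. The same zero in free energy brings a barrier of 24.4 kcal/mol at ωB97M-V/def2-TZVP//B3LYP-D3(BJ)/def2-SVP in the gas phase, in free energy (harmonic, 1 atm), above the complex of the two partners.

Where does the step lead? The path closes with a reaction energy of -39.4 kcal/mol at ωB97M-V/def2-TZVP//B3LYP-D3(BJ)/def2-SVP in the gas phase, in electronic energy, between the minima at the two ends of the path. Beside it stands a reaction energy of -35.3 kcal/mol at B3LYP-D3(BJ)/def2-SVP in the gas phase, in electronic energy, between the minima at the two ends of the path. The third value is a reaction energy of -45.7 kcal/mol at ωB97M-V/def2-TZVP//B3LYP-D3(BJ)/def2-SVP in the gas phase, in electronic energy, between the separate, relaxed molecules of the two sides. The blind forecast of -38.0 kcal/mol for the reaction energy in electronic energy between the separate, relaxed molecules of the two sides at ωB97M-V/def2-TZVP//B3LYP-D3(BJ)/def2-SVP in the gas phase was 7.7 kcal/mol too high.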